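`CC/[CH:3]=[N+:1](/C)[O-:2].C[C:7]#[C:4]C(F)(F)F>>CC[C@@H:3]1[N:1](C)[O:2][C:7](C)=[C:4]1C(F)(F)F`

`CC/[CH:3]=[N+:1](/C)[O-:2].CO[C:4]#[C:7]C>>CC[C@H:3]1[N:1](C)[O:2][C:7](C)=[C:4]1OC`

The two reactions drawn here belong to one class: read from left to right, each is a 1,3-dipolar cycloaddition of a nitrone to an alkyne.

Apart from the products' opposite handedness at C3, which is arbitrary since each reaction gives both enantiomers, one thing differs between the two drawings: the group on C4, trifluoromethyl in the trifluoromethyl member and methoxy in the methoxy member. The rest is shared. The nitrone is the same molecule in both, with C3 doubly bonded to N1. C3 carries an ethyl group and a hydrogen, N1 carries a methyl group and the formal positive charge, and O2, bonded to N1, carries the formal negative charge. The alkyne has a triple bond between C4 and C7, and C7 carries a methyl group. In the trifluoromethyl member the changed group is bonded to C4 through its carbon, in the methoxy member through its oxygen. In both members two bonds form: C3-C4 and O2-C7. Nothing is drawn as breaking outright: C3-N1 drops to a single bond, and C4-C7 drops to a double bond. C4 is an atom that takes a new bond, and the changed group sits directly on it. Each product is an uncharged five-membered ring made of C3, N1, O2, C7 and C4, with the ring double bond between C4 and C7 and every substituent still on its atom.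

One set of geometries, from the gas phase, serves both media; two barriers that lie 1.0 kcal/mol or less apart count as too close to call; electronic energy and the level B3LYP-D3(BJ)/def2-SVP apply to every barrier here; for either member a barrier is the height above the separated molecules. In the gas phase one finds a barrier of 3.2 kcal/mol for the trifluoromethyl member and of 9.6 kcal/mol for the methoxy member; between the two lies a gap of 6.4 kcal/mol, the trifluoromethyl member being the lower. The barriers in a conductor-like polarizable continuum model of toluene are 5.4 kcal/mol for the trifluoromethyl member and 11.8 kcal/mol for the methoxy member: the two lie 6.4 kcal/mol apart, and the trifluoromethyl member has the lower barrier. Between the gas phase and the conductor-like model of toluene the two barriers move by +2.2 kcal/mol (the trifluoromethyl member) and +2.2 kcal/mol (the methoxy member): taken as the methoxy member's barrier less the trifluoromethyl member's, the gap is +6.4 kcal/mol before the change and after, the same to the tenth. Over 266 counted pairs, made of 274 reactions of this class, the same change of medium moves a barrier by 2.2 kcal/mol in the median and a pair's gap by 0.2 kcal/mol, sizes without sign; eight of ten gaps move by 0.4 kcal/mol or less; of the 183 pairs whose gap is called in the gas phase, the order in the conductor-like model of toluene is the same in 173, the reverse in none and too close to call in 10; this pair is among those counted. As for a further pair of this class, the gap in the conductor-like model of toluene is estimated as the gap in the gas phase, plus or minus 0.4 kcal/mol in eight cases of ten; against a gap's 0.2 kcal/mol, a barrier's own median move is 2.2 kcal/mol: twice as much or more; the 0.4 kcal/mol comes from the spread of the gaps' moves and says nothing of the error of the continuum model. The gap of this pair moves by 0.0 kcal/mol, which lies within the 0.4 kcal/mol that covers eight cases of ten; the order of the two holds, with the trifluoromethyl member the lower in the gas phase as in the conductor-like model of toluene.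

How often such an estimate holds was counted on some computed cases of the class; for further cases it may hold less often.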